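On the left of `CCc1cccc[c:9]1[N+:6]#[C-:7]>>CCc1cccc[c:9]1[C:7]#[N:6]`, the ring carbon C9 carries an isocyano group through N6, and the ring carbon next to C9 carries an ethyl group. On the right, C9 carries a cyano group through C7, and the ethyl group stands on that same neighbouring ring carbon. The step drawn here, read from left to right, is a rearrangement of an isocyanide to a nitrile.

The reactant is a benzene ring with two neighbouring substituents, the isocyano group and the ethyl group, and four ring carbons that each bear a hydrogen. Its isocyano group is drawn with a triple bond, a formal positive charge on N6 and a formal negative charge on C7, and C7 is the terminal atom of the group. The molecule as a whole is neutral. The product is a benzene ring with a cyano group beside the ethyl group; its triple bond carries no formal charges, and N6 is the terminal atom. Both molecules hold the same atoms: nine carbons, nine hydrogens and one nitrogen. The two are isomers.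

Two bonds change. C9-C7 forms, a new bond from the ring carbon to the carbon of the group. C9-N6 breaks, the bond by which the group is attached to the ring in the reactant. The triple bond of the group appears on both sides of the arrow. C9 keeps its two ring neighbours, and its substituent changes the atom by which it is attached. The reacting atoms are C9, N6 and C7: one ring carbon and the two atoms of the group attached to it. None of the three bears a hydrogen. On one side of C9 the neighbouring ring carbon bears the ethyl group, whose methylene carbon is bonded to the ring and whose methyl carbon ends the chain. On the other side of C9 the neighbouring ring carbon bears a hydrogen. The ethyl group and the remaining ring carbons are drawn unchanged from left to right.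

How far a bond has come means the share that it has made of its change in Wiberg bond order between the path's two ends; energies are electronic, at B3LYP-D3(BJ)/def2-SVP, in the gas phase, counted from the minimum at the reactant end of the path. This step's barrier is 42.0 kcal/mol and its reaction energy -19.1 kcal/mol. The saddle point in numbers: C9-C7 1.64 Å (bond order 0.70) and C9-N6 1.81 Å (bond order 0.43). At the saddle point the two forming and breaking bonds have come 62% of their way on the mean; its class, 195 steps computed alike, has a median of 61%, with eight of ten from 53% to 62%: this step lies at the upper edge of that span, within a point of its end. Three classes computed alike, in the order of their median reaction energies, each with that median and with the median of how far the bonds have come at its saddle points: 145 steps of the kind a 1,3-dipolar cycloaddition of an azide to an alkyne: -66.6 kcal/mol, 22%; this step's own class, 195 steps: -19.3 kcal/mol, 61%; 34 steps of the kind a [2+2] cycloreversion of a beta-lactam to an alkene and an isocyanate: +13.8 kcal/mol, 66%. A next step of this step's class has 8 points to allow for around the class's median: eight of ten or more of its steps keep within that.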